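Which bonds have to be made and broken, by their atom labels, in `COC(=O)[c:9]1[n:4][n:7][cH:2][n:1][n:8]1.CC[C:10]#[CH:5]>>CC[C:10]1=[CH:5][C@:9]2(C(=O)OC)[N:4]=[N:7][C@H:2]1[N:1]=[N:8]2`? As drawn, from left to right, this step is a Diels-Alder reaction of an azine with an alkyne. C9-C5 forms and C2-C10 forms, and as drawn no bond is broken. The azine is a six-membered ring of four nitrogens and two carbons, with the atoms in the order C9, N4, N7, C2, N1, N8. C9 carries the ester group and C2 carries a hydrogen. The alkyne is terminal: C5 bears a hydrogen and C10 bears the ethyl group. Inside the azine ring, C9-N8, C9-N4, N1-C2 and N7-C2 drop to single bonds, while N8-N1 and N4-N7 rise to double bonds. C5-C10 is a triple bond in the alkyne and a double bond in the product. The product is bicyclic: three two-atom bridges, N4-N7, N8-N1 and C5-C10, join C9 and C2. C9 now bears the ester group, C5, N4 and N8, and C2 bears its hydrogen, C10, N1 and N7. The class here is one where two molecules meet at the saddle point; the barriers stand above the separated molecules, and B3LYP-D3(BJ)/def2-SVP, gas phase, supplied energies, geometries and harmonic frequencies. The energy that vibrations keep at absolute zero, the zero-point energy, differs between starting point and saddle point: that difference is added to the electronic barrier. This step's barrier goes from 9.7 kcal/mol in electronic energy to 10.7 kcal/mol with zero-point energy: by +1.0 kcal/mol. Four in five of 182 counted steps of the class show a correction from +0.8 kcal/mol to +1.5 kcal/mol, median +1.1 kcal/mol; this step's correction lies inside that range. On a further step of the class add 1.1 kcal/mol to the electronic barrier and keep a margin of 0.4 kcal/mol: that held in at least four of five counted steps. For this step the sum is 10.8 kcal/mol, the computed barrier 10.7 kcal/mol: a gap of 0.1 kcal/mol, inside the margin.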